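What happens along this step, `c1cncc(-c2cc[n:1][c:7]([N:9]=[N+:2]=[N-:6])c2)c1>>c1cncc(-c2cc[n:1]3[n:6][n:2][n:9][c:7]3c2)c1`, and how high is the climb on the way?

Let us take it slowly and begin at the reactant end, with `c1cncc(-c2cc[n:1][c:7]([N:9]=[N+:2]=[N-:6])c2)c1`. Read the labelled ring atoms. N1 is the ring nitrogen, and C7 is its neighbour in the same six-membered ring. C7 carries a chain of three nitrogens. N9 is bonded to C7, N2 stands in the middle with a formal positive charge, and N6 stands at the free end with a formal negative charge. As drawn, C7-N9 is a single bond, while N9 to N2 and N2 to N6 are both double bonds. At this end of the path, N1 and N6 share no bond. The other ring, a pyridine joined through a carbon-carbon bond, appears on both sides of the arrow and carries no labels.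

Now read the other side, `c1cncc(-c2cc[n:1]3[n:6][n:2][n:9][c:7]3c2)c1`. The six-membered ring now carries a fused five-membered ring with four nitrogens and one carbon. Walk round it: from N1 to N6, on to N2, on to N9, on to C7 and back to N1. The one new bond is N1-N6, which forms as the ring closes.

The step drawn here, read from left to right, is an azide-tetrazole ring closure.

By bond order is meant the Wiberg bond order in the IAO basis, by charge the IAO charge. By that measure the order goes up at C7-N9 and down at N2-N6, although the product's Kekulé form keeps N2-N6 double and shows N9-N2 dropping to a single bond.

Two questions are open. Where on the path does the transition state lie? And how high is it?

For the heights along the way, what follows is electronic energy at B3LYP-D3(BJ)/def2-SVP in the gas phase wherever nothing else is named, with each barrier counted from the minimum at the reactant end of the path.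

Keep your eye on the gap between N1 and N6, the two atoms that have to join. At 24% of the stretch of the path in which the bonds change the electronic energy at B3LYP-D3(BJ)/def2-SVP in the gas phase is 18.5 kcal/mol above the minimum at the reactant end of the path, with N1-N6 at 2.23 Å (bond order 0.21).

Next, turn to the top of the climb. The transition state comes at 48% of the stretch of the path in which the bonds change. Judged by how far the bond changes have come, the transition state is early, and the path runs in one stage.

Now for the height of that saddle point. The climb to it comes out as a barrier in electronic energy above the minimum at the reactant end of the path at B3LYP-D3(BJ)/def2-SVP in the gas phase that comes to 20.7 kcal/mol. Right beside it stands a barrier in electronic energy above the minimum at the reactant end of the path at ωB97M-V/def2-TZVP//B3LYP-D3(BJ)/def2-SVP in the gas phase that comes to 20.2 kcal/mol.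

Where along the stretch does the new bond reach the midpoint of its change? N1-N6 reaches half of its change at 60% of the stretch of the path in which the bonds change.

Look at N1 and N6 once more, this time on the other side of the saddle point. At 97% of the stretch of the path in which the bonds change the electronic energy at B3LYP-D3(BJ)/def2-SVP in the gas phase is 6.3 kcal/mol above the minimum at the reactant end of the path, with N1-N6 at 1.45 Å (bond order 1.08).

The point at 97% of that stretch is not the path's end: its energy stands 4.7 kcal/mol above the minimum at the product end of the path. The step carries a 1.6 kcal/mol reaction energy in electronic energy between the minima at the two ends of the path at B3LYP-D3(BJ)/def2-SVP in the gas phase. On the same geometries the more reliable ωB97M-V/def2-TZVP gives this step a reaction energy of -3.9 kcal/mol. In electronic energy the step is therefore downhill, not uphill.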